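`C=C[N:9]=[N+:7]=[N-:8].CC(=O)OCC[C:4]#[CH:6]>>C=C[n:9]1[n:7][n:8][cH:6][c:4]1CCOC(C)=O`

`C=C[N:9]=[N+:7]=[N-:8].FC(F)(F)C[C:4]#[CH:6]>>C=C[n:9]1[n:7][n:8][cH:6][c:4]1CC(F)(F)F`

Taken from left to right as drawn, the one reaction is a 1,3-dipolar cycloaddition of an azide to an alkyne and so is the other.

One group separates the two reactions: the acetoxymethyl member has an acetoxymethyl group where the trifluoromethyl member has a trifluoromethyl group. Both reactions have vinyl azide on the left-hand side, with the vinyl group on N9, N7 in the middle of the chain of three nitrogens and N8 at its end. The other molecule on the left-hand side is a terminal alkyne, with the hydrogen on C6 and a carbon chain on C4. On the right-hand side of each reaction stands one molecule. It holds a five-membered ring of three nitrogens and two carbons. The new bonds are N9-C4 and N8-C6, the same pair in both members, and they close that ring. No bond is gone outright. N9-N7 and N7-N8, drawn double on the left, and C4-C6, drawn triple on the left, are ring bonds on the right. The left-hand side draws a plus charge on N7 and a minus charge on N8, and the right-hand side draws neither. The changed group sits further off, on both sides: it is bonded to a methylene carbon, and that methylene is bonded to C4.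

The reaction energies compared come from the single level B3LYP-D3(BJ)/def2-SVP, for the gas phase; right-hand side less left-hand side, taken between the separate, relaxed molecules of the two sides: that is either member's reaction energy; lower means further towards the negative; at 1.0 kcal/mol or less apart, two reaction energies are too close to call; reactants and products keep the structures optimised at B3LYP-D3(BJ)/def2-SVP, where their harmonic frequencies are computed as well; each free energy is that of ideal gases at 1 atm and 298.15 K; a product that is one molecule has less free motion than the two reactants had, and only the free energy counts that loss of entropy.

In electronic energy the reaction energy of the acetoxymethyl member is -73.7 kcal/mol and that of the trifluoromethyl member -72.3 kcal/mol; the difference comes to 1.4 kcal/mol, and the lower value belongs to the acetoxymethyl member.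

The acetoxymethyl member has a reaction energy of -54.7 kcal/mol in free energy, the trifluoromethyl member one of -54.1 kcal/mol: too close to call, the difference being 0.6 kcal/mol.

Run the trifluoromethyl member's reaction forwards and the acetoxymethyl member's backwards, on paper: the energy of that exchange is the trifluoromethyl member's reaction energy less the acetoxymethyl member's.

The acetoxymethyl member's reaction energy shifts by +19.0 kcal/mol between electronic energy and free energy; the trifluoromethyl member's shifts by +18.2 kcal/mol: the difference goes from +1.4 kcal/mol to +0.6 kcal/mol, a change of 0.8 kcal/mol.

For 420 pairs from 327 reactions of the class, this change of the kind of energy shifts a reaction energy by 18.2 kcal/mol and the difference within a pair by 0.4 kcal/mol, median sizes; in eight pairs out of ten the difference changes by at most 0.8 kcal/mol; of 264 pairs with a lower member in electronic energy, that member is still the lower in free energy in 225, the other one in none, and the call is too close in 39; this pair was itself counted.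

For a pair of the class that was not counted, the difference in electronic energy is kept as the estimate in free energy, with 0.8 kcal/mol either way covering eight cases out of ten; the lower member stays the lower in 225 of 264 pairs that can be ranked; for a single reaction energy the median shift is 18.2 kcal/mol, two times the difference's 0.4 kcal/mol or more; the accuracy of the harmonic treatment is not what these counts test.

This pair's own difference changes by 0.8 kcal/mol between the two settings, within the rule's 0.8 kcal/mol; in electronic energy the lower reaction energy belongs to the acetoxymethyl member; in free energy the call is too close.

How often such an estimate holds was counted on some computed cases of the class; for further cases it may hold less often.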